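A: Faced with `C(O)(C1C[C@H](N)[C@@H](NC(=O)C)[C@H](O[C@@H](CC)[CH:7]=[CH2:4])C=1)=O.C1(CCCCC1)[C:1]#[N+:9][O-:2]>>[C:1]1([CH2:4][C@@H:7]([C@@H](O[C@@H]2C=C(C[C@@H]([C@H]2NC(=O)C)N)C(O)=O)CC)[O:2][N:9]=1)C1CCCCC1` the forecaster thought that one single step would make both new bonds.

B: Read the drawing for me.

A: C4 is the terminal carbon of the vinyl group and C7 is its inner carbon. C1 is the carbon of the nitrile oxide. It is bonded to N9 and carries the cyclohexyl ring, and N9 is bonded to O2. In the product C4-C1 and C7-O2 are new bonds, and a ring closes through C7, C4, C1, N9 and O2.

B: What class of step is that?

A: The drawing shows a cycloaddition of a nitrile oxide to a terminal alkene.

B: What was the forecaster given?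

A: The forecaster saw the structures, the bonds that change, the method and what was asked, but no number.

B: What did it make of the two new bonds?

A: The forecaster reasoned that C4-C1 would be the shorter of the two at the transition state. It argued that C1 would have to bend away from linearity and would carry the larger orbital coefficient.

B: And C7-O2?

A: The forecaster expected that bond to stay longer. It reasoned that the nearby ether oxygen would lower the electron density of the alkene and would keep the oxygen bond a little long.

B: Did the cyclohexyl group enter into it?

A: The forecaster judged that ring too remote to change the picture, but was mistaken to call it remote, since it is bonded directly to the reacting carbon C1.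

B: And the barrier?

A: The forecaster reasoned from the intrinsic barrier of a simple nitrile oxide and an unactivated alkene.

B: Does the rest of the substrate matter for that?

A: The forecaster thought that the carboxylic acid, amine and amide groups would bind the nitrile oxide oxygen strongly. It reasoned that part of this binding would have to be given up at the reacting geometry. It expected the barrier to rise somewhat for that reason.

B: How high is the step, and on what footing?

A: Both energies and geometries were obtained with a neural network potential named OrbMol v2. The potential imitates ωB97M-V with def2-TZVPD. A small network taught on related steps at the potential's target DFT level corrected both geometries and energies. Counting starts at the two partners' complex, in gas-phase electronic energy. The calculation gives a barrier of 23.0 kcal/mol. The blind guess of 16.0 kcal/mol for the barrier lies 7.0 kcal/mol under the calculated value. Only one starting conformer and arrangement of the partners was followed.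

B: And the energy of the whole step?

A: The overall step comes out at a reaction energy of -39.0 kcal/mol, from start to end of the path.

B: What about the bonds themselves?

A: GFN2-xTB gave the Wiberg bond orders and the charges. The forming bonds appear as C4-C1 with a bond order of 0.26 at the saddle and C7-O2 with a bond order of 0.17. Inside the partners the calculation reports C4-C7 with a bond order of 1.70, C1-N9 with a bond order of 2.12 and N9-O2 with a bond order of 1.33.

B: Has charge moved between the partners?

A: The substrate has given up electron density at the transition state, and the cyclohexyl nitrile oxide has taken up electron density at the transition state.

B: What do the new bonds measure once formed?

A: The optimised structures give C4-C1 of length 1.51 Å in the path's last minimum and a C7-O2 distance of 1.45 Å at the product end.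

B: And the carbon-carbon bond at the saddle point?

A: The optimised structure shows C4-C1 measuring 2.18 Å in the transition structure. The forecast of 2.27 Å for C4-C1 is 0.09 Å longer than the calculated value.

B: The other new bond?

A: For that bond the computation shows C7-O2 of length 2.33 Å at the transition state. The guess of 2.39 Å for C7-O2 is 0.06 Å longer than the calculated value. Not drawn is a hydrogen bond at all three points, from a hydrogen on nitrogen to O2.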